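`CC(=O)[C@@H]1[C@@H](C(F)(F)F)[C@H:6]2[C:8](=O)[O:2][C@@H:9]1[CH:4]=[CH:5]2>>O=[C:8]=[O:2].CC(=O)[C@@H]1[C@@H](C(F)(F)F)[CH:6]=[CH:5][CH:4]=[CH:9]1`

`CC(=O)[C@@H]1[C@@H](Cl)[C@H:6]2[C:8](=O)[O:2][C@@H:9]1[CH:4]=[CH:5]2>>O=[C:8]=[O:2].CC(=O)[C@@H]1[C@@H](Cl)[CH:6]=[CH:5][CH:4]=[CH:9]1`

One class holds both reactions shown: taken from left to right as drawn, either one is a retro-Diels-Alder loss of carbon dioxide from the bicyclic adduct of a 2-pyrone and an alkene.

One swap separates the two drawings: the trifluoromethyl member has a trifluoromethyl group where the chloro member has a chlorine atom. The rest of the account reads alike for both.

Left-hand side: one bicyclic molecule with bridgeheads C6 and C9. Three two-atom bridges link them: C4 and C5, joined by a double bond; C8 and O2, with C8 also a carbonyl carbon; and a saturated pair of ring carbons, one bearing the acetyl group, the other bearing the swapped group.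

Right-hand side: two molecules, carbon dioxide and a six-membered carbon ring with two double bonds in it.

Two bonds break: C6-C8 and C9-O2. New on the right-hand side are the double bonds C6-C5 and C4-C9, and O2-C8, single on the left, is a double bond in carbon dioxide. C5-C4, double on the left, is a single bond on the right.

Now the place of the swapped group. On the left-hand side its carbon is bonded directly to C6, which puts the group next to an atom whose bonds change and on none of those atoms itself. Between its carbon and C9 stands the acetyl-bearing carbon. On the right-hand side its carbon is the saturated ring carbon bonded to C6, which is now one end of the C6-C5 double bond, and the group is again next to an atom whose bonds change.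

Lower means more negative or less positive, and a lower member is named only where the two differ by more than 1.0 kcal/mol; right-hand side less left-hand side, taken between the separate, relaxed molecules of the two sides: that is either member's reaction energy; only the medium changes; the reaction energies stay electronic and at B3LYP-D3(BJ)/def2-SVP; the same structures, those optimised in the gas phase, are used in both media.

In the gas phase the trifluoromethyl member shows a reaction energy of -4.4 kcal/mol, the chloro member one of -5.0 kcal/mol, 0.6 kcal/mol from each other: no lower member is named.

For the reaction energy in a conductor-like polarizable continuum model of toluene the calculation returns -2.4 kcal/mol for the trifluoromethyl member and -3.6 kcal/mol for the chloro member, so that the chloro member lies 1.2 kcal/mol lower.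

On paper, the chloro member's reaction forwards and the trifluoromethyl member's backwards add up to an exchange, whose energy is the chloro member's reaction energy less the trifluoromethyl member's.

Between the gas phase and the conductor-like model of toluene the shifts in reaction energy are +2.0 kcal/mol for the trifluoromethyl member, +1.4 kcal/mol for the chloro member; the difference reads -0.6 kcal/mol in the gas phase and -1.2 kcal/mol in the conductor-like model of toluene and so changes by 0.6 kcal/mol.

In this class, where 107 pairs of 109 reactions are counted, this change of medium shifts a reaction energy by 1.9 kcal/mol and the difference within a pair by 0.3 kcal/mol, median sizes; in eight pairs out of ten the difference changes by at most 0.5 kcal/mol; 50 pairs can be ranked in the gas phase, and in the conductor-like model of toluene the ranking is unchanged in 45, reversed in none and lost, as too close, in 5; the pairs counted for the class include this pair.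

For a pair of the class that was not counted, take the difference as it stands in the gas phase and use that value in the conductor-like model of toluene: eight pairs out of ten stay within 0.5 kcal/mol; of the 50 ranked pairs the ranking survives in 45; a difference changes by 0.3 kcal/mol in the median, a reaction energy on its own shifts by 1.9 kcal/mol: at least twice as much; the 0.5 kcal/mol reflects how the differences scatter, not how accurate the continuum model is.

Held against that rule, this pair's difference changes by 0.6 kcal/mol, outside the rule's 0.5 kcal/mol; the call is too close in the gas phase; in the conductor-like model of toluene the lower reaction energy belongs to the chloro member.

How often such an estimate holds was counted on some computed cases of the class; for further cases it may hold less often.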